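What does the drawing settle before any energy is known? Here it is: `CC(=O)O[C:5]1=[C:7](C)[CH2:6]S[CH2:1]1>>CC(=O)O[c:5]1[c:7](C)[cH:6]s[cH:1]1.[H][H]`. The ring has five atoms, and sulfur joins C1 to C6. Each of those two carbons carries a hydrogen that leaves, H1 on C1 and H6 on C6. C5, next to C1, bears the acetoxy group through oxygen. C7, next to C6, bears the methyl group. C5 and C7 share the ring double bond, so neither group stands on a carbon that loses hydrogen.

As drawn, from left to right, this step is a loss of dihydrogen from a five-membered ring (a 1,4-elimination across the ring).

The drawn changes are plain: H6-H1 forms, H6-C6 and C1-H1 break. In the drawn product, C6-C7 and C5-C1 each rise to a double bond, and C7-C5 drops to a single bond.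

What could be foreseen from this alone? The forecaster reasoned that both carbon-hydrogen bonds must stretch substantially before the new bond between the hydrogens could compensate. It expected the stabilisation of the product ring to develop late. The forecaster judged that groups on the double bond would perturb the barrier only mildly. For the overall energy, the forecaster reasoned that losing two carbon-hydrogen bonds would be costly. It expected the new ring to recover part of that cost, and that the step would stay uphill.

Before any number can mean something, one must ask what it counts and from where. Unless something else is named, an energy here is an electronic energy at ωB97M-V/def2-TZVP on geometries from B3LYP-D3(BJ)/def2-SVP in the gas phase and a barrier is counted from the reactant at its lowest located minimum.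

How high is the saddle point, then? The calculation finds a barrier of 65.8 kcal/mol at ωB97M-V/def2-TZVP//B3LYP-D3(BJ)/def2-SVP in the gas phase, in electronic energy, above the reactant at its lowest located minimum.

The blind forecast of 43.0 kcal/mol for the barrier in electronic energy above the reactant at its lowest located minimum at ωB97M-V/def2-TZVP//B3LYP-D3(BJ)/def2-SVP in the gas phase came out 22.8 kcal/mol too low.

Is that bare figure the one to quote? Vibrations must be asked about first, and with them the calculation arrives at a barrier of 61.0 kcal/mol at ωB97M-V/def2-TZVP//B3LYP-D3(BJ)/def2-SVP in the gas phase, in electronic energy with zero-point energy, above the reactant at its lowest located minimum. Next in line stands a barrier of 60.5 kcal/mol at ωB97M-V/def2-TZVP//B3LYP-D3(BJ)/def2-SVP in the gas phase, in enthalpy, above the reactant at its lowest located minimum. The step to free energy brings a barrier of 61.3 kcal/mol at ωB97M-V/def2-TZVP//B3LYP-D3(BJ)/def2-SVP in the gas phase, in free energy (harmonic, 1 atm), above the reactant at its lowest located minimum.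

What about soft vibrations? The treatment of low modes after Grimme gives each vibration an entropy between that of a harmonic oscillator and that of a free rotor, closer to the rotor the softer the vibration, while zero-point energy and enthalpy stay harmonic. This treatment yields a barrier of 61.3 kcal/mol at ωB97M-V/def2-TZVP//B3LYP-D3(BJ)/def2-SVP in the gas phase, in free energy (low modes after Grimme, 1 atm), above the reactant at its lowest located minimum.

Does the standard state matter? The calculation reports a barrier of 61.3 kcal/mol at ωB97M-V/def2-TZVP//B3LYP-D3(BJ)/def2-SVP in the gas phase, in free energy (low modes after Grimme, 1 M), above the reactant at its lowest located minimum. Its harmonic counterpart is a barrier of 61.3 kcal/mol at ωB97M-V/def2-TZVP//B3LYP-D3(BJ)/def2-SVP in the gas phase, in free energy (harmonic, 1 M), above the reactant at its lowest located minimum.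

Where does the step lead? The path ends at a 16.9 kcal/mol reaction energy at ωB97M-V/def2-TZVP//B3LYP-D3(BJ)/def2-SVP in the gas phase, in electronic energy, between the minima at the two ends of the path. The geometry method alone gives a 15.7 kcal/mol reaction energy at B3LYP-D3(BJ)/def2-SVP in the gas phase, in electronic energy, between the minima at the two ends of the path. The step also carries an 18.1 kcal/mol reaction energy at ωB97M-V/def2-TZVP//B3LYP-D3(BJ)/def2-SVP in the gas phase, in electronic energy, between the separate, relaxed molecules of the two sides.

The blind forecast of 10.0 kcal/mol for the reaction energy in electronic energy between the separate, relaxed molecules of the two sides at ωB97M-V/def2-TZVP//B3LYP-D3(BJ)/def2-SVP in the gas phase came out 8.1 kcal/mol too low.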